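`CC/[N:8]=[N+:4](\C)[N-:2]C(C)=O.C[CH:6]=[CH2:3]>>CC[N:8]1[N:4](C)[N:2](C(C)=O)[C@@H:6](C)[CH2:3]1`

`CC(=O)[N-:2]/[N+:4](C)=[N:8]/C(F)(F)F.C[CH:6]=[CH2:3]>>CC(=O)[N:2]1[N:4](C)[N:8](C(F)(F)F)[CH2:3][C@@H:6]1C`

Taken from left to right as drawn, the one reaction is a 1,3-dipolar cycloaddition of an azimine to an alkene and so is the other.

In the ethyl member and in the trifluoromethyl member alike, the left-hand side holds two molecules: the alkene, with its double bond C3-C6, and an azimine, a chain of three nitrogen atoms. In that chain N2 carries an acetyl group and a formal negative charge, N4 in the middle carries a methyl group and a formal positive charge, and N8 stands at the other end, joined to N4 by a double bond. C6 of the alkene bears a methyl group, and C3 is the methylene end. The right-hand side of each reaction is one neutral molecule with a five-membered ring of N2, N4, N8, C3 and C6. Two bonds are new there: N8-C3 and N2-C6. N8-N4 drops to a single bond, and C3-C6 drops to a single bond as well; the two formal charges are gone. One group differs between the members: the substituent on N8, an ethyl group in the ethyl member and a trifluoromethyl group in the trifluoromethyl member. On the left-hand side it stands on the doubly bonded end of the chain, and on the right-hand side on the ring nitrogen bonded to C3, so on both sides it sits directly on an atom whose bonds change.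

The reaction energies compared are electronic ones, from the single level B3LYP-D3(BJ)/def2-SVP; either member's reaction energy is a difference between the separate, relaxed molecules of the two sides: right-hand side less left-hand side; which member has the lower, that is the more negative, reaction energy is said only for differences above 1.0 kcal/mol; structures are not part of the comparison: reactants and products are the gas-phase ones in both media. In the gas phase the reaction energy of the ethyl member is -49.8 kcal/mol and that of the trifluoromethyl member -49.6 kcal/mol; neither is named as the lower, since 0.2 kcal/mol is too close to call. In a conductor-like polarizable continuum model of toluene the ethyl member shows a reaction energy of -47.2 kcal/mol, the trifluoromethyl member one of -48.5 kcal/mol; the two differ by 1.3 kcal/mol, with the trifluoromethyl member the lower. The difference, the trifluoromethyl member's reaction energy less the ethyl member's, is what a formal exchange would cost or give: the trifluoromethyl member's reaction forwards together with the ethyl member's backwards. The step from the gas phase to the conductor-like model of toluene changes the reaction energy of the ethyl member by +2.6 kcal/mol and that of the trifluoromethyl member by +1.1 kcal/mol; the difference between the two changes by 1.5 kcal/mol, from +0.2 kcal/mol to -1.3 kcal/mol. Within the class (289 counted pairs from 214 reactions), a pair's difference changes by a median of 0.5 kcal/mol, against 3.3 kcal/mol for a reaction energy alone, both as sizes; in eight pairs out of ten the change is 0.9 kcal/mol or less; a lower member can be named in the gas phase in 224 pairs: in the conductor-like model of toluene the same member is lower in 207, the other in none, and the call is too close in 17; this pair was itself counted. For one more pair from the class, estimate the difference in the conductor-like model of toluene by the one in the gas phase; eight times out of ten the two lie within 0.9 kcal/mol; the ranking is kept in 207 of 224 ranked pairs; one reaction energy alone shifts by 3.3 kcal/mol in the median, at least double the 0.5 kcal/mol of a difference; the accuracy of the continuum model is not what these counts test. Held against that rule, this pair's difference changes by 1.5 kcal/mol, outside the rule's 0.9 kcal/mol; in the gas phase no lower member can be named, while in the conductor-like model of toluene the trifluoromethyl member lies lower.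

How often such an estimate holds was counted on some computed cases of the class; for further cases it may hold less often.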